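A: Start with `CC(=O)[C@@H:6]1[CH:3]=[CH:1][CH2:8][N:9]=[N:4]1` as drawn. The reactant is a six-membered ring with one carbon-carbon double bond and one nitrogen-nitrogen double bond. C6 carries the acetyl group and a hydrogen, and it is bonded to N4 and to C3. C8 is the methylene carbon on the far side of the azo unit, bonded to N9 and to C1. C3 and C1 are the two alkene carbons between them.

B: So the acetyl group stands right beside one of the bonds that must go?

A: Yes. It sits on C6, and C6-N4 breaks. C8-N9 breaks as well, and C8 carries two hydrogens and no other group.

B: What do the remaining ring bonds do?

A: N9-N4 becomes the triple bond of dinitrogen, C6-C3 rises to a double bond, C1-C8 rises to a double bond and C3-C1 drops to a single bond. The four carbons leave as a diene with the acetyl group on its end.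

B: Then where is the fork, if both routes break the same two bonds?

A: In the name of the new alkene at C6-C3. One path is `CC(=O)[C@@H:6]1[CH:3]=[CH:1][CH2:8][N:9]=[N:4]1>>CC(=O)/[CH:6]=[CH:3]/[CH:1]=[CH2:8].[N:9]#[N:4]`, the E-alkene path, and the other is `CC(=O)[C@@H:6]1[CH:3]=[CH:1][CH2:8][N:9]=[N:4]1>>CC(=O)/[CH:6]=[CH:3]\[CH:1]=[CH2:8].[N:9]#[N:4]`, the Z-alkene path. In both transition states the acetyl carbonyl is s-cis to the forming C6-C3 double bond.

B: What would one expect from the structures alone?

A: The forecaster reasoned that C6 would flatten and the acetyl group would have to take an outward or an inward place. The outward place would give the E double bond, and the inward place would give the Z double bond. On the inward route the carbonyl would be pressed into the region over C1 and the hydrogens on C8, and that arrangement should get worse as the diene develops. The outward route should keep the acetyl group in open space, and it should let the carbonyl conjugate with the forming C6-C3 double bond. The forecaster reasoned that the departing nitrogen would be the same on both routes and would make no distinction. The forecaster expected that the E-alkene path would have the clearly lower barrier, with the Z-alkene transition state lying above the other by a clear gap. For the energies, the level is ωB97M-V/def2-TZVP//B3LYP-D3(BJ)/def2-SVP in the gas phase and the energies are given in electronic energy, unless something else is named; a barrier is counted from the reactant at its lowest located minimum. The blind forecast that the E-alkene path would have the lower barrier holds: the barrier in electronic energy above the reactant at its lowest located minimum at ωB97M-V/def2-TZVP//B3LYP-D3(BJ)/def2-SVP in the gas phase on the E-alkene path, 10.9 kcal/mol, is lower than that on the Z-alkene path, 13.4 kcal/mol. On the size of the gap, the blind forecast of 4.0 kcal/mol for the gap by which the E-alkene path would lie below the other, both barriers taken in electronic energy above the reactant at its lowest located minimum at ωB97M-V/def2-TZVP//B3LYP-D3(BJ)/def2-SVP in the gas phase, came out 1.5 kcal/mol too large, which counts as a hit.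

B: Stated plainly for the two paths?

A: The barrier in electronic energy above the reactant at its lowest located minimum at ωB97M-V/def2-TZVP//B3LYP-D3(BJ)/def2-SVP in the gas phase of the Z-alkene path lies 2.5 kcal/mol above that of the E-alkene path. The E-alkene path is favoured over the Z-alkene path, of the paths computed.

B: What do the barriers look like at the level of the geometries?

A: The barrier in electronic energy above the reactant at its lowest located minimum at B3LYP-D3(BJ)/def2-SVP in the gas phase on the E-alkene path, 6.6 kcal/mol, and that on the Z-alkene path, 7.5 kcal/mol, are about the same.

B: And the overall energy change between the two sides?

A: The reaction energy in electronic energy between the separate, relaxed molecules of the two sides at ωB97M-V/def2-TZVP//B3LYP-D3(BJ)/def2-SVP in the gas phase on the E-alkene path, -39.8 kcal/mol, is lower than that on the Z-alkene path, -38.0 kcal/mol.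

B: Now the transition states. What do the two breaking bonds look like?

A: The bond orders are of Wiberg's kind, in the IAO basis, at B3LYP-D3(BJ)/def2-SVP. The transition state is early in both paths, and the mean share of their change in bond order that the two breaking bonds have made at the E-alkene transition state, 34%, and that at the Z-alkene transition state, 36%, are about the same.

B: And the distances?

A: The optimised structures have 1.93 Å for C6-N4 and 1.67 Å for C8-N9 at the E-alkene transition state, beside 2.03 Å for C6-N4 and 1.64 Å for C8-N9 at the Z-alkene transition state.

B: Which of the two bonds is further along on the Z-alkene path?

A: C6-N4 is further along than C8-N9 at the Z-alkene transition state.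

B: How even are the two breaks on each path?

A: In the calculation, the synchronicity at the E-alkene transition state, 0.73, is larger than that at the Z-alkene transition state, 0.64.

B: Does the C6-N4 distance go along with the barrier here?

A: In this pair the lower barrier in electronic energy above the reactant at its lowest located minimum at ωB97M-V/def2-TZVP//B3LYP-D3(BJ)/def2-SVP in the gas phase goes with the shorter C6-N4 distance at the transition state.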